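A: Begin with what the forecaster could see. It had the drawn structures, the list of bonds that change, the method and the medium. It had no energy, no length and no bond order from the calculation.

B: And the structures themselves?

A: The reactant is `C[C:1]1(C)[N:4]=[CH:3][O:5][CH2:8]1`, a ring of five atoms that holds one oxygen and one nitrogen. C1 bears two methyl groups and is bonded to N4 and to C8. C3 sits between N4 and O5. On the other side stand `C[C:1](C)=[N+:4]=[CH-:3]` and `[O:5]=[CH2:8]`, the second being formaldehyde.

B: So two ring bonds go.

A: Yes. O5-C3 breaks, and C1-C8 breaks. C8-O5 rises to a double bond, and C1-N4 rises to a double bond. The whole step is `C[C:1]1(C)[N:4]=[CH:3][O:5][CH2:8]1>>C[C:1](C)=[N+:4]=[CH-:3].[O:5]=[CH2:8]`.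

B: How did the forecaster get from there to a barrier?

A: The forecaster reasoned that the charge-separated product with its unsubstituted C3 end would be a high-energy species. It expected the back reaction of such a reactive fragment with the carbonyl group to cost little. The forecaster concluded that the forward barrier should be that cost stacked upon the energy of reaction.

B: And the look of the transition state?

A: The forecaster argued that a step with so costly a product should have a transition state close to the two fragments. It therefore expected both breaking bonds to be greatly stretched and guessed a late position.

B: Did it treat the two lengths alike?

A: The forecaster thought that a carbon-oxygen bond is by nature the shorter kind, so it expected the two distances to come out close to one another. It guessed the carbon-carbon distance to be the slightly longer one.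

B: Then the calculation. Whose numbers are they?

A: That has to be said in full.

The energies at B97-D3/def2-mSVP are electronic energies with zero-point energy in the gas phase, each side as the set optimised it, the molecules of a side together as one complex: the energies and the saddle point come from the data set of Grambow, Pattanaik and Green, which checked that the motion of the imaginary mode fits the bonds that change and reports no path followed down from the saddle point. Ours, at B3LYP-D3(BJ)/def2-SVP on the set's geometries, are the bond orders (Wiberg, IAO basis), the IAO charges and any energy named at that level.

B: Geometry before energy, please. Where do the two bonds stand in the reactant?

A: The optimised ring has O5-C3 at 1.37 Å in the reactant and C1-C8 at 1.56 Å.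

B: And the carbon-oxygen bond at the saddle point?

A: There the calculation finds O5-C3 at 2.32 Å at the transition state. On that distance, the forecast of 2.20 Å for O5-C3 came out 0.12 Å too short, which counts as a hit.

B: The carbon-carbon bond next.

A: The same structure has C1-C8 at 2.27 Å. The forecast of 2.25 Å for C1-C8 came out 0.02 Å too short, which counts as a hit.

B: What remains of them in bond order?

A: The saddle point shows O5-C3 with a bond order of 0.20 and C1-C8 with a bond order of 0.30. The two bonds that gain order appear as C8-O5 with a bond order of 1.68 and C1-N4 with a bond order of 1.31.

B: Is the structure a proper saddle point?

A: It carries a single imaginary frequency of 308i cm-1.

B: How far have the breaking bonds come, taken as shares of their change?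

A: Bond by bond: O5-C3 stands at 82% of its change in bond order at the transition state, and C1-C8 stands at 71% of its change in bond order. As one figure, the two breaking bonds have made 77% of their change in bond order on average.

B: Which brings us to the position of the transition state.

A: The blind forecast that the transition state would be late holds: the saddle point is late.

B: Do the charges shift on the two atoms of the carbon-oxygen bond?

A: C3 has a charge of 0.19 e on C3 in the reactant and a charge of -0.03 e on C3 at the transition state. For O5 the pair is a charge of -0.35 e on O5 in the reactant and a charge of -0.41 e on O5 at the transition state.

B: Now the energies. What does the product side cost?

A: The computed balance is a reaction energy that comes to 49.4 kcal/mol.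

B: And the way back?

A: The reverse reaction faces a reverse barrier above the products' complex that comes to 8.1 kcal/mol.

B: That leaves the forward climb.

A: The ring opening has a barrier of 57.4 kcal/mol above the reactant. As to this height, the blind forecast of 73.0 kcal/mol for the barrier came out 15.6 kcal/mol too high.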